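How high is the barrier to turning the central amide bond in this molecule? The drawing comes first: `c1(Br)ccc(cc1)S(=O)(N(c1cc2c(cc1)o[c:4](c2C)[C:5]([N:2]1[CH2:6]CNC[CH2:1]1)=[O:3])Cc1ccc(Br)cc1)=O`. The moving part is C5-N2, where C5 is the carbonyl carbon and N2 the piperazine nitrogen bonded to it. No bond forms or breaks: this is a turn about the bond from carbon to nitrogen of a tertiary amide. C5 also bears C4 of a benzofuran ring, and a methyl group sits on the neighbouring ring carbon. The drawing makes C1 and C6 equivalent: the two ends differ only in how the rest is folded. A neural network potential named OrbMol v2 supplied the energies and geometries.

The forecaster, given the structures, the kind of step and a remark on the starting form but no number, took C5-N2 for an amide bond with partial double character, the lone pair on N2 being delocalised into the carbonyl. It reasoned that turning the bond broke that overlap, leaving N2 pyramidal and the bond longer at the transition state. It judged the barrier modest for a tertiary amide, as the electron-rich benzofuran ring donated into the carbonyl and competed with the nitrogen, and less resonance stood to be lost. It added that the methyl beside C4 pressed on the piperazine methylene facing the ring and twisted the aryl group out of the carbonyl plane, a strain that the saddle point relieved. It also counted some pyramidal character at the ring nitrogen and the lack of any surroundings to stabilise the polar planar amide in the gas phase. Taking C1 and C6 as equivalent, it held that the turn merely exchanged them, leaving only the chair orientation, the hydrogen on the distant ring nitrogen and the remote sulfonamide arm to tell the ends apart. It therefore put the energy change near zero, slightly positive with the start as the reference.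

The scale is gas-phase electronic energy, from the first minimum. The calculation shows a barrier of 13.4 kcal/mol. A single initial conformer lies behind the barrier. For the barrier the guess was 15.0 kcal/mol, 1.6 kcal/mol too high. The profile also holds a barrier of 15.3 kcal/mol for the way back. The end lies 1.9 kcal/mol below the start. On the end minus the start the forecaster gave 0.2 kcal/mol, which is 2.1 kcal/mol too high. OrbMol v2 was fitted to ωB97M-V/def2-TZVPD.

The torsions come next. In the first minimum C1 stands on the side of O3, and in the second minimum C6 does. In the first minimum the torsion O3-C5-N2-C1 is about 0°, at the transition state 62°, in the second minimum about 165°. At the saddle point the torsion O3-C5-N2-C6 comes to -62°; it is about -160° in the first minimum and about -5° in the second minimum. At the saddle point both groups on N2 lean toward O3, one on each face of the carbonyl plane. The total of the bond angles around N2 reads about 335° at the saddle point, against 358° in the first minimum and 360° in the second minimum.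

The bond lengths complete the answer. C5-N2 passes from 1.36 Å in the first minimum to 1.43 Å at the saddle and to 1.35 Å in the second minimum. The forecast of 1.45 Å for the axis at the transition state proved 0.02 Å too long. In the first minimum C5-O3 is 1.22 Å, at the saddle point 1.21 Å, in the second minimum 1.22 Å. The group joined through C4-C5 turns as well. C5-C4 is 1.49 Å in the first minimum, 1.47 Å at the transition state and 1.49 Å in the second minimum. Just one of the two ways over the top was calculated.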